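In `C[C@@:3]1([C:6](=O)c2ccccc2)[CH:5]=[CH:9][CH:1]=[CH:2]1` the ring carbon C3 carries two groups, a methyl group and a benzoyl group, and the benzoyl group is tied to C3 through its carbonyl carbon C6. The neighbours of C3 in the ring are C5 and C2, each with one hydrogen, and each is one end of a ring double bond: C5-C9 and C1-C2. The product is `C[C:3]1=[CH:2][CH:1]=[CH:9][C@H:5]1[C:6](=O)c1ccccc1`. There C5 holds the benzoyl group and its hydrogen, and C3 keeps the methyl group.

Which bonds must change to get from one side to the other? C6-C5 forms and C6-C3 breaks. C3-C2 rises to a double bond, and so does C9-C1; C5-C9 drops to a single bond, and so does C1-C2. The step drawn here, read from left to right, is a [1,5]-sigmatropic shift of an acyl group around a cyclopentadiene ring.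

How high is the saddle point of this step, and how far does that number depend on the level of theory? The saddle point and the minima on both sides were optimised at B3LYP-D3(BJ)/def2-SVP; PBE0-D3(BJ)/def2-SVP and ωB97M-V/def2-TZVP enter as single points on those structures. Unless something else is named, an energy here is an electronic energy at B3LYP-D3(BJ)/def2-SVP in the gas phase, and a barrier is counted from the reactant at its lowest located minimum.

What does each change of level do to the barrier of this step? In the calculation, in electronic energy in the gas phase, the change from B3LYP-D3(BJ)/def2-SVP to PBE0-D3(BJ)/def2-SVP//B3LYP-D3(BJ)/def2-SVP lowers the barrier, counted from the reactant at its lowest located minimum, by 1.6 kcal/mol. As for the remaining level, in electronic energy in the gas phase, the change from B3LYP-D3(BJ)/def2-SVP to ωB97M-V/def2-TZVP//B3LYP-D3(BJ)/def2-SVP raises the barrier, counted from the reactant at its lowest located minimum, by 1.5 kcal/mol.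

Which barriers does the calculation reach, level by level? Keeping the structures of the saddle point and of the minima on both sides as B3LYP-D3(BJ)/def2-SVP gave them, the barrier in electronic energy above the reactant at its lowest located minimum in the gas phase is 20.6 kcal/mol at B3LYP-D3(BJ)/def2-SVP, 19.0 kcal/mol at PBE0-D3(BJ)/def2-SVP and 22.1 kcal/mol at ωB97M-V/def2-TZVP.

That leaves the two minima. The product has its methyl group on the double bond C3-C2 and its benzoyl group on C5, a ring carbon with a hydrogen. How do the two sides stand to each other in energy? The calculation gives a reaction energy of -5.0 kcal/mol in electronic energy between the separate, relaxed molecules of the two sides at B3LYP-D3(BJ)/def2-SVP in the gas phase. Beside it stands a reaction energy of -5.2 kcal/mol in electronic energy between the separate, relaxed molecules of the two sides at PBE0-D3(BJ)/def2-SVP//B3LYP-D3(BJ)/def2-SVP in the gas phase. The remaining level has a reaction energy of -4.3 kcal/mol in electronic energy between the separate, relaxed molecules of the two sides at ωB97M-V/def2-TZVP//B3LYP-D3(BJ)/def2-SVP in the gas phase.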